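A: The step on the board is `C/C=C(\N)[CH2:6][NH:2][CH:8](C)[CH3:3]>>C[CH:8]=[CH2:3].[H]/[N:2]=[CH:6]\C(N)=C\C.[H][H]`. The forecaster pictured a concerted retro-ene process with dihydrogen as the departing partner in the place of an alkene.

B: What does the drawing itself give you?

A: C6 carries H6 and is joined to N2 and to the alkene carbon that bears the amino group. N2 is joined to C8, the middle carbon of the isopropyl group. C3 is one of the methyl carbons of that group, and it carries H3. As drawn, C3-H3, C8-N2 and C6-H6 break, and H6-H3 forms. C8-C3 rises to a double bond, and C6-N2 rises to a double bond. The reacting atoms form a ring of six atoms: H6, C6, N2, C8, C3 and H3.

B: What did that suggest about the height of the climb?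

A: The forecaster judged the step demanding because hydrogen would have to pass to another hydrogen rather than to a heteroatom. It reasoned that two carbon-hydrogen bonds would have to loosen while the carbon-nitrogen bond stretched.

B: Did it give the substituents any credit?

A: The forecaster argued that the new imine double bond at C6-N2 would be conjugated with the alkene and the amino group, and that lone-pair donation along that chain would ease the loss of H6, but it was mistaken about the amino group, which is only cross-conjugated with the imine and donates to the far alkene carbon, not to C6. It expected the step to stay harder than ordinary retro-ene steps with hydrogen going to a heteroatom.

B: And the geometry at the top?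

A: The forecaster pictured both hydrogens roughly midway in flight. It expected C6-H6 to be clearly stretched. It expected C8-N2 to be elongated but unbroken, since the imine and the alkene should form only once hydrogen transfer was largely complete.

B: Where on the path did it place the saddle point?

A: The forecaster reasoned that bond-breaking would be advanced relative to the reactant while the products would still be unformed. It concluded that the transition state would be central.

B: Then to the calculation. On what footing do its energies stand?

A: Energies are given in electronic energy at ωB97M-V/def2-TZVP//B3LYP-D3(BJ)/def2-SVP in the gas phase, unless something else is named, and a barrier is counted from the minimum at the reactant end of the path.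

B: What separates the two ends of the path?

A: The step carries a reaction energy of 47.9 kcal/mol in electronic energy between the minima at the two ends of the path at ωB97M-V/def2-TZVP//B3LYP-D3(BJ)/def2-SVP in the gas phase.

B: And the climb to the saddle point?

A: On the geometries optimised at B3LYP-D3(BJ)/def2-SVP, the saddle point's and those of the minima on both sides, the barrier in electronic energy above the minimum at the reactant end of the path in the gas phase comes to 80.6 kcal/mol at B3LYP-D3(BJ)/def2-SVP, 88.7 kcal/mol at M06-2X/def2-TZVP and 89.0 kcal/mol at ωB97M-V/def2-TZVP. The blind forecast of 62.0 kcal/mol for the barrier in electronic energy above the minimum at the reactant end of the path at ωB97M-V/def2-TZVP//B3LYP-D3(BJ)/def2-SVP in the gas phase came out 27.0 kcal/mol too low.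

B: Now the bond that ties the isopropyl group to nitrogen. What does C8-N2 do?

A: The optimised structures have C8-N2 measuring 1.46 Å at the reactant end of the path and C8-N2 measuring 2.13 Å at the transition state. The forecast of 2.00 Å for C8-N2 came out 0.13 Å too short, which counts as a hit.

B: And C6-H6, on the carbon that ends up in the imine?

A: Here the computed geometries give C6-H6 measuring 1.12 Å at the reactant end of the path and C6-H6 measuring 1.65 Å at the transition state. For this bond, the forecast of 1.40 Å for C6-H6 came out 0.25 Å too short.

B: What about the other hydrogen and the new bond between the two?

A: On the methyl side the calculation has C3-H3 measuring 1.10 Å at the reactant end of the path and C3-H3 measuring 1.51 Å at the transition state. The new bond has H6-H3 measuring 0.91 Å and H6-H3 measuring 0.76 Å at the product end of the path.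

B: Lengths are one measure. What do the electrons say at the saddle point?

A: By bond order is meant the Wiberg bond order in the IAO basis, by charge the IAO charge, at B3LYP-D3(BJ)/def2-SVP. The saddle point carries C8-C3 with a bond order of 1.48 at the transition state and C6-N2 with a bond order of 1.58. The bond order of C3-H3 at the transition state, 0.35, and that of C8-N2, 0.37, are about the same, and the bond order of C8-N2 at the transition state, 0.37, is larger than that of C6-H6, 0.26. The new bond stands at H6-H3 with a bond order of 0.57 at the transition state.

B: Does charge shift on the carbon and the hydrogen that part at C6?

A: The calculation assigns -0.13 e on C6 at the reactant end of the path and 0.08 e on H6. Next come -0.01 e on C6 at the transition state and -0.05 e on H6.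

B: What is moving in the mode that crosses the saddle?

A: The saddle point has a single imaginary frequency of 892i cm-1. C6-H6 makes up 52% of the stretching of the four forming and breaking bonds in the imaginary mode, and C3-H3 makes up 28% of the stretching of the four forming and breaking bonds in the imaginary mode. H6-H3 makes up 16% of the stretching of the four forming and breaking bonds in the imaginary mode, and C8-N2 makes up 3% of the stretching of the four forming and breaking bonds in the imaginary mode. Along that mode, the path runs in one stage.

B: How far along is each bond, then?

A: C3-H3 has covered 64% of the way to its product bond order at the transition state, and C8-N2 has covered 63% of the way to its product bond order. At the transition state, C3-H3 and C8-N2 are about equally far along. H6-H3 has covered 57% of the way to its product bond order at the transition state, and C6-H6 has covered 71% of the way to its product bond order. The four forming and breaking bonds have made 64% of their change in bond order on average. The blind forecast that the transition state would be central does not hold: the saddle point is late.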